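The forecaster could see the structures and which bonds change, and it could see no number of the calculation. It could see no energy, no bond length and no bond order.

What do the structures show? The step as drawn is this: `COC(=O)C[C:9](COC/[CH:6]=[CH:2]/[CH:7]=[CH2:4])=[CH2:5]>>COC(=O)C[C@@:9]12COC[C@H:6]1[CH:2]=[CH:7][CH2:4][CH2:5]2`.

As drawn, from left to right, this step is an intramolecular Diels-Alder reaction.

C6, C2, C7 and C4 form a conjugated chain of two double bonds, and C4 is its free methylene end. C6 carries a methylene that leads through the ether oxygen and a second methylene to C9. C9 is double-bonded to C5, another free methylene end, and it also carries a methylene that bears the ester group.

C4-C5 and C6-C9 are the two bonds that form. C2-C6, C4-C7 and C5-C9 each drop to a single bond, and C7-C2 rises to a double bond. The product holds a six-membered carbocycle fused to a five-membered ring with the oxygen in it. In the product C9 has four carbon neighbours and no hydrogen. The ring fusion at the saddle point is trans.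

How high should the barrier be? The forecaster judged neither partner to be strongly activated. It reasoned that a methylene would insulate the ester from the alkene, so no conjugative lowering should come from that group. It expected the diene to gain little from its oxygen-bearing methylene. The barrier should then resemble that of an unactivated thermal reaction. The forecaster expected the short tether to add some cost on the way to the trans geometry, and it expected the growing quaternary centre at C9 to add more.

Which forming bond should be the longer? The forecaster reasoned that bond formation to a fully substituted carbon would be held back. It expected C6-C9 to be the longer of the two at the transition state, even with the tether holding its ends near each other. It expected C4-C5 to be the shorter, since two free methylene ends would meet there.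

Where on the path should the saddle point sit? The forecaster assumed that neither partner was polarized. It expected a moderate difference between the two forming bonds, and it expected a central transition state, roughly midway between reactant and product in bond development and geometry.

Now the calculation. Energies are given in electronic energy at ωB97X-D/def2-TZVP//B3LYP-D3(BJ)/def2-SVP in the gas phase, unless something else is named, and a barrier is counted from the minimum at the reactant end of the path. The path has a single stage.

How far does a surrounding medium move the barrier? Going from the gas phase to the SMD (solvation model based on density) continuum model of toluene at B3LYP-D3(BJ)/def2-SVP, in electronic energy, moves the barrier, counted from the reactant at its lowest located minimum, by 0.6 kcal/mol, which counts as about the same. Going from the gas phase to the SMD (solvation model based on density) continuum model of acetonitrile at B3LYP-D3(BJ)/def2-SVP, in electronic energy, moves the barrier, counted from the reactant at its lowest located minimum, by 0.9 kcal/mol, which counts as about the same.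

How high is the barrier itself? On the geometries optimised at B3LYP-D3(BJ)/def2-SVP, the saddle point's and those of the minima on both sides, the barrier in electronic energy above the minimum at the reactant end of the path in the gas phase comes to 17.3 kcal/mol at B3LYP-D3(BJ)/def2-SVP, 17.2 kcal/mol at B3LYP-D3(BJ)/6-31G(d), 20.1 kcal/mol at M06-2X/6-311+G(d,p), 22.6 kcal/mol at ωB97X-D/6-311+G(d,p) and 23.1 kcal/mol at ωB97X-D/def2-TZVP. The blind forecast of 28.0 kcal/mol for the barrier in electronic energy above the minimum at the reactant end of the path at ωB97X-D/def2-TZVP//B3LYP-D3(BJ)/def2-SVP in the gas phase was 4.9 kcal/mol too high. Over the full step the calculation gives a -37.4 kcal/mol reaction energy in electronic energy between the minima at the two ends of the path at ωB97X-D/def2-TZVP//B3LYP-D3(BJ)/def2-SVP in the gas phase.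

Where do the forming bonds stand at the saddle point? The path ends with C4-C5 at 1.55 Å at the product end of the path. The optimised saddle point has C4-C5 at 2.26 Å at the transition state. The forecast of 2.20 Å for C4-C5 was 0.06 Å too short, which counts as a hit.

The second new bond closes the five-membered ring. The path ends with C6-C9 at 1.55 Å at the product end of the path. The same optimised structure has C6-C9 at 2.24 Å at the transition state. The forecast of 2.38 Å for C6-C9 was 0.14 Å too long, which counts as a hit. Side by side, C4-C5 at the transition state, 2.26 Å, and C6-C9, 2.24 Å, are about the same.

What do the electrons do on the four carbons that gain a new bond? Charges are IAO charges and bond orders are Wiberg bond orders in the IAO basis, at B3LYP-D3(BJ)/def2-SVP. The methylene end of the diene carries a charge of -0.28 e on C4 at the reactant end of the path and a charge of -0.26 e on C4 at the transition state. The opposite diene end carries a charge of -0.15 e on C6 at the reactant end of the path and a charge of -0.13 e on C6 at the transition state. The methylene end of the alkene carries a charge of -0.31 e on C5 at the reactant end of the path and a charge of -0.29 e on C5 at the transition state. The alkene carbon with the two chains carries a charge of 0.02 e on C9 at the reactant end of the path and a charge of 0.02 e on C9 at the transition state.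

How far have the bonds come at the saddle point? The two double bonds of the diene stand at a C4-C7 bond order of 1.52 and a C2-C6 bond order of 1.49. The link between those two stands at a C7-C2 bond order of 1.37. The alkene stands at a C5-C9 bond order of 1.49. The new bonds stand at a C4-C5 bond order of 0.38 and a C6-C9 bond order of 0.31. C4-C5 stands at 38% of its change in bond order, and C6-C9 stands at 32% of its change in bond order. The two forming bonds have made 35% of their change in bond order on average. The blind forecast that the transition state would be central does not hold: the saddle point is early.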